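`C[C@H]1[C@H](c2ccc(cc2)OC)OC([C:1]1=[CH2:4])=O.F[C:8](F)F`

A: The bonds in play are C4-C8 and C4-C1, in `C[C@H]1[C@H](c2ccc(cc2)OC)OC([C:1]1=[CH2:4])=O.F[C:8](F)F>>c1c(ccc(OC)c1)[C@@H]1OC(=O)[C:1]([CH2:4][C:8](F)(F)F)[C@H]1C`. C4-C8 forms, and C4-C1 becomes single. As drawn, no bond breaks.

B: What kind of step is that?

A: What happens here is an attack of a carbon radical on the unsubstituted end of an alkene that bears a carbonyl group.

B: What sits on the reacting atoms?

A: C4 is the methylene carbon, with two hydrogens. C1 is a ring atom, joined to the carbonyl carbon and to the ring carbon with the methyl group. C8 is the radical carbon and carries three fluorines. In the product C1 is the radical carbon, with three bonds to carbon.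

B: The ring?

A: It has five atoms, one of them oxygen, and the methoxyphenyl group stands on the ring carbon next to that oxygen.

B: Two questions, then. How far apart are C4 and C8 at the saddle point? And does C4-C1 look more like its reactant form or its product form there?

A: The computed structure has C4-C8 measuring 2.44 Å in the transition state and C4-C1 measuring 1.34 Å at the saddle. The reactant has a C4-C1 separation of 1.32 Å at the reactant end of the path.

B: And the product?

A: Its geometry has a C4-C8 distance of 1.51 Å in the path's last minimum and C4-C1 measuring 1.48 Å at the product end of the path.

B: How high is the climb to that transition state?

A: Some terms for the energies: the scale is gas-phase electronic energy, from the complex of the two partners. The neural network potential OrbMol v2 yielded both energies and geometries. The computation yields a barrier of 1.3 kcal/mol. The start is one located arrangement of the partners, in one conformer, which need not be the lowest.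

B: Where does the step finish?

A: The two sides differ by a reaction energy of -42.8 kcal/mol between the two end minima. The potential stands in for ωB97M-V/def2-TZVPD.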